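`[CH2:3]=[N+:8]=[N-:6].COC(=O)[C:1]#[C:4]C(F)(F)F`

Notes to self, groups first. Each alkyne carbon carries one substituent: C1 has a methyl ester group, attached through its carbonyl carbon, and C4 has a trifluoromethyl group. The other partner has two hydrogens on its carbon, C3, and its chain runs C3, N8, N6, with a formal plus charge drawn on N8 and a formal minus charge on N6. The step as drawn: `[CH2:3]=[N+:8]=[N-:6].COC(=O)[C:1]#[C:4]C(F)(F)F>>COC(=O)[C:1]1=[C:4](C(F)(F)F)[N:6]=[N:8][CH2:3]1`. The step drawn here, read from left to right, is a 1,3-dipolar cycloaddition of a diazo compound to an alkyne.

The left side is two separate molecules: diazomethane and the alkyne, a methyl ester with the triple bond C1-C4 between the two substituted carbons. The right side is one neutral molecule, a five-membered ring made of C1, C4, N6, N8 and C3. Two bonds are new: C3-C1 joins the methylene carbon to the ester-bearing carbon, and N6-C4 joins the terminal nitrogen to the carbon with the trifluoromethyl group. No pair of bonded atoms comes apart here. C3-N8 drops to a single bond, and C1-C4, triple on the left, is a double bond in the ring. The formal charges on N8 and N6 are gone on the right. In the ring, C3 stands between C1 and N8 as its one methylene carbon, and N6 is bonded to C4.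

The comparison is of electronic energies in the gas phase; the geometries come from B3LYP-D3(BJ)/def2-SVP and stay the same at both levels; reaction energies are differences between the separate, relaxed molecules of the two sides. For this step the calculation gives a reaction energy of -60.5 kcal/mol at B3LYP-D3(BJ)/def2-SVP and of -62.9 kcal/mol at ωB97M-V/def2-TZVP: a shift of -2.4 kcal/mol. Over 479 counted steps of this class, the shift has its median at -2.4 kcal/mol; -4.2 kcal/mol to -0.6 kcal/mol holds eight of ten; among those counted, this step lies inside that span. Given a further step of the class, the reaction energy at ωB97M-V/def2-TZVP is estimated as the one at B3LYP-D3(BJ)/def2-SVP less 2.4 kcal/mol, allowing 1.8 kcal/mol, as far as that span reaches from the median; the margin is on the shift between the two levels alone, not on how accurate either level is. On this step -60.5 kcal/mol less 2.4 kcal/mol gives -62.9 kcal/mol, which is the value computed at ωB97M-V/def2-TZVP to the tenth.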